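Which bonds have to change in `CC(=O)OC[c:7]1[n:2][n:9][n:6](-c2ccccc2)[n:5]1>>CC(=O)OC[C:7]#[N+:5][N-:6]c1ccccc1.[N:2]#[N:9]`, and how high is the barrier of the step?

As drawn, from left to right, this step is a loss of dinitrogen from a 2,5-disubstituted tetrazole to a nitrile imine.

The two bonds that have to break are C7-N2 and N6-N9. No bond forms between atoms that stand apart in the reactant: C7 and N5 are already joined there, as are N9 and N2, and C7-N5 and N9-N2 are each drawn as a triple bond on the product side.

The reactant is a five-membered ring of one carbon and four nitrogen atoms, running C7, N2, N9, N6, N5 and back to C7. Outside the ring, N6 carries a phenyl group and C7 carries an acetoxymethyl group, while N2, N9 and N5 carry no substituent. In that group, the methylene carbon stands between C7 and the ester oxygen, and the carbonyl carbon of the ester bears a methyl group. None of these atoms belongs to a bond that changes, and the same is true of the atoms of the phenyl ring.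

The products are two separate molecules. One is dinitrogen, made up of N2 and N9 alone, with a triple bond between them. The other is an open chain in which C7 keeps the acetoxymethyl group and now has its triple bond to N5. N5 bears a formal positive charge, and N6 bears the phenyl group and a formal negative charge.

The geometries come from B3LYP-D3(BJ)/def2-SVP; the barriers, electronic energies in the gas phase, count from the reactant at its lowest located minimum. This step's barrier is 38.1 kcal/mol at B3LYP-D3(BJ)/def2-SVP and 46.4 kcal/mol at ωB97M-V/def2-TZVP: it moves by +8.3 kcal/mol. The 171 steps of its class computed alike show +7.9 kcal/mol in the median for that change, eight of ten between +7.0 kcal/mol and +9.0 kcal/mol: this step lies inside that span. What to allow for on a next step of this class computed alike: 1.1 kcal/mol around the barrier at B3LYP-D3(BJ)/def2-SVP with the class's median added, as in eight of ten or more of these steps. This step's own sum, 46.0 kcal/mol, misses its barrier at ωB97M-V/def2-TZVP by 0.4 kcal/mol: within the allowance; with nothing added the two barriers lie 8.3 kcal/mol apart; this step is one of the 171 steps counted.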